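`CS[C:8](=[S:3])[O:1][c:4]1cccc(F)c1`

The bonds at stake, C4-S3 and C4-O1, belong to the reaction `CS[C:8](=[S:3])[O:1][c:4]1cccc(F)c1>>CS[C:8]([S:3][c:4]1cccc(F)c1)=[O:1]`. As drawn, from left to right, this step is a 1,3 shift of an aryl group from oxygen to sulfur in O-aryl thiono compounds. On the left stands a dithiocarbonate in its thiono form: the central carbon C8 has three neighbours, namely a methylsulfanyl sulfur, the doubly bonded S3 and the singly bonded O1, and O1 links C8 to the ring carbon C4. The ring is a benzene ring of six carbons. C4 bears no hydrogen, its two ring neighbours bear one each, and a lone fluorine stands meta to C4. On the right stands an isomer, also a dithiocarbonate, in which O1 is a terminal atom doubly bonded to C8, and S3 is the link between C8 and C4. The methylsulfanyl sulfur and the ring-bound S3 now flank the carbonyl carbon C8. C4-S3 is the new bond on the product side. C4-O1 is gone. O1-C8 rises to a double bond, and C8-S3 drops to a single bond. The chain that joins the two reacting ends of the molecule runs through three atoms: O1, C8 and S3. By reaction energy is meant the difference between the reactant and the product, each at its lowest located minimum; all energies are electronic energies in the gas phase; the two levels differ in how the energy is computed, not in the structures: the geometries are those of B3LYP-D3(BJ)/def2-SVP. From M06-2X/def2-TZVP to ωB97M-V/def2-TZVP this step's reaction energy goes from -13.6 kcal/mol to -14.6 kcal/mol: a shift of -1.0 kcal/mol. Over 253 counted steps of this class, the shift has its median at -1.2 kcal/mol; -1.5 kcal/mol to -1.1 kcal/mol holds eight of ten; this step, not one of those counted, lies over that span. On a further step of the class, the class's rule gives that step's reaction energy at ωB97M-V/def2-TZVP as the one at M06-2X/def2-TZVP less 1.2 kcal/mol, with a margin of 0.3 kcal/mol (how far that span reaches from its median); it is the shift's spread that the margin measures: how near either level comes to the true value is another matter. On this step: -13.6 kcal/mol less 1.2 kcal/mol gives -14.8 kcal/mol; the calculation at ωB97M-V/def2-TZVP has -14.6 kcal/mol, 0.2 kcal/mol away, inside the margin; taken over unchanged, the value at M06-2X/def2-TZVP would lie 1.0 kcal/mol from the one at ωB97M-V/def2-TZVP; a step beyond the span's end nearer the median can still lie inside the margin, which is the span's longer side.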